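The forecaster had the drawn structures, the list of bonds that change, and the method and medium to be used. It saw no energy, no distance and no bond order from the calculation.

The starting material is `C/[CH:7]=[C:4](N)/[C:3](O)=[N:1]/C`, an open chain of four reacting atoms running N1, C3, C4, C7. N1 carries a methyl group, C3 a hydroxyl group, C4 an amino group and C7 a methyl group. The product is `C[CH:7]1[C:4](N)=[C:3](O)[N:1]1C`, in which these four atoms make up a four-membered ring. C7-N1 forms. C4-C7 drops to a single bond, C3-C4 rises to a double bond, and C3-N1 drops to a single bond. Nothing is cleaved outright.

The forecaster reasoned that the hydroxyl and amino groups would let the open chain spread its electrons widely, so that the starting material should be well stabilised. It thought that closing the small ring would give that stabilisation up. The closure was therefore expected to cost energy overall. The forecaster argued that the product should be the poorer partner, so that the transition state would lie toward the product side. The forming bond was expected to be clearly stretched beyond its final length, yet it should already be closer than a mere contact. The forecaster held that the reverse opening would not be easy either, so that the forward climb should be a demanding one.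

Now to the calculated saddle point, starting with its geometry. The four reacting atoms form the ring there, and the calculation gives C7-N1 at 2.02 Å at the transition state, set against C7-N1 at 1.51 Å at the product end of the path. The structure has a single imaginary frequency of 424i cm-1. For what comes next, by bond order is meant the Wiberg bond order in the IAO basis, by charge the IAO charge, at B3LYP-D3(BJ)/def2-SVP. The new link shows a C7-N1 bond order of 0.56 at the transition state, and C7-N1 stands at 57% of its change in bond order. Around the rest of the ring the calculation finds a C4-C7 bond order of 1.22, a C3-C4 bond order of 1.39 and a C3-N1 bond order of 1.33. As for the course of events, along the path the bonds change in one stage.

The charges on the two ends that meet can be read as well. The calculation has C7 with a charge of -0.15 e at the reactant end of the path and N1 with a charge of -0.35 e. At the saddle point it gives C7 with a charge of 0.01 e at the transition state and N1 with a charge of -0.31 e.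

How high is the climb? A word on bookkeeping is needed here: barriers are counted from the minimum at the reactant end of the path; unless something else is named they are given in electronic energy, in the gas phase, at ωB97M-V/def2-TZVP//B3LYP-D3(BJ)/def2-SVP. The calculation gives a barrier of 51.8 kcal/mol in electronic energy above the minimum at the reactant end of the path at ωB97M-V/def2-TZVP//B3LYP-D3(BJ)/def2-SVP in the gas phase. Checked with the other functionals, on this one geometry the barrier in electronic energy above the minimum at the reactant end of the path in the gas phase comes to 52.3 kcal/mol at B3LYP-D3(BJ)/def2-SVP, 53.2 kcal/mol at M06-2X/def2-TZVP and 51.8 kcal/mol at ωB97M-V/def2-TZVP. For the whole closure the calculation gives a reaction energy of 24.3 kcal/mol in electronic energy between the minima at the two ends of the path at ωB97M-V/def2-TZVP//B3LYP-D3(BJ)/def2-SVP in the gas phase.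

That leaves the three guesses, taken one at a time. On the forming bond: the blind forecast of 2.05 Å for C7-N1 at the transition state came out 0.03 Å too long, which counts as a hit. On where the saddle point lies along the path: the blind forecast that the transition state would be late does not hold: this is a central transition state. On the height of the climb: the blind forecast of 42.0 kcal/mol for the barrier in electronic energy above the minimum at the reactant end of the path at ωB97M-V/def2-TZVP//B3LYP-D3(BJ)/def2-SVP in the gas phase came out 9.8 kcal/mol too low.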